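The question is how high the barrier is for `COC[C:9]1=[C:5](C)[CH2:1][S:8](=O)(=O)[CH2:2]1` to lose sulfur dioxide and give `C=C(C)C(=C)COC`, and which values can be quoted for that one saddle point.

The drawn ring has five members. S8 carries two oxygens and is bonded to the methylene carbons C1 and C2. C1 is attached to C5, which bears a methyl group. C2 is attached to C9, which bears a methoxymethyl group. C5 and C9 share the ring double bond. The bonds C1-S8 and C2-S8 break, C1-C5 and C9-C2 rise to double bonds, C5-C9 drops to a single bond, and sulfur dioxide leaves.

The forecaster reasoned that two carbon-sulfur bonds would break at once with no compensating new bond. It judged that neither substituent would act as a strong donor or acceptor toward those bonds. It expected the barrier to stay near that of the unsubstituted ring. The forecaster reasoned that the step should be uphill in electronic energy, since two carbon-sulfur bonds would be lost and only diene conjugation and relaxed sulfur dioxide gained. It expected the two substituents to disfavour the planar diene slightly, and it reasoned that the reaction energy should exceed that of a bare ring.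

What follows is electronic energy at ωB97M-V/def2-TZVP on geometries from B3LYP-D3(BJ)/def2-SVP in the gas phase wherever nothing else is named, with each barrier counted from the reactant at its lowest located minimum. For the loss of sulfur dioxide, the calculation gives a barrier in electronic energy above the reactant at its lowest located minimum at ωB97M-V/def2-TZVP//B3LYP-D3(BJ)/def2-SVP in the gas phase that comes to 36.1 kcal/mol. Concerning this saddle point, the blind forecast of 37.0 kcal/mol for the barrier in electronic energy above the reactant at its lowest located minimum at ωB97M-V/def2-TZVP//B3LYP-D3(BJ)/def2-SVP in the gas phase came out 0.9 kcal/mol too high, which counts as a hit. The two sides of the step are separated by a reaction energy of 19.8 kcal/mol in electronic energy between the separate, relaxed molecules of the two sides at ωB97M-V/def2-TZVP//B3LYP-D3(BJ)/def2-SVP in the gas phase. The blind forecast of 19.0 kcal/mol for the reaction energy in electronic energy between the separate, relaxed molecules of the two sides at ωB97M-V/def2-TZVP//B3LYP-D3(BJ)/def2-SVP in the gas phase came out 0.8 kcal/mol too low, which counts as a hit.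

The path has a starting point of its own, and this yields a barrier in electronic energy above the minimum at the reactant end of the path at ωB97M-V/def2-TZVP//B3LYP-D3(BJ)/def2-SVP in the gas phase that comes to 36.1 kcal/mol.

The next thing to vary is the level of theory. Keeping the structures of the saddle point and of the minima on both sides as B3LYP-D3(BJ)/def2-SVP gave them, the barrier in electronic energy above the reactant at its lowest located minimum in the gas phase is 21.9 kcal/mol at B3LYP-D3(BJ)/def2-SVP, 33.8 kcal/mol at M06-2X/def2-TZVP, 30.8 kcal/mol at ωB97X-D/def2-SVP, 36.6 kcal/mol at ωB97X-D/def2-TZVP and 36.1 kcal/mol at ωB97M-V/def2-TZVP. Three of these values can also be stated as shifts. In the first comparison, going from B3LYP-D3(BJ)/def2-SVP to M06-2X/def2-TZVP//B3LYP-D3(BJ)/def2-SVP, in electronic energy in the gas phase, raises the barrier, counted from the reactant at its lowest located minimum, by 12.0 kcal/mol. In the second, going from B3LYP-D3(BJ)/def2-SVP to ωB97X-D/def2-SVP//B3LYP-D3(BJ)/def2-SVP, in electronic energy in the gas phase, raises the barrier, counted from the reactant at its lowest located minimum, by 8.9 kcal/mol. In the third, going from B3LYP-D3(BJ)/def2-SVP to ωB97X-D/def2-TZVP//B3LYP-D3(BJ)/def2-SVP, in electronic energy in the gas phase, raises the barrier, counted from the reactant at its lowest located minimum, by 14.7 kcal/mol.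

The surrounding medium is the last thing to vary. For the polarizable continuum, going from the gas phase to a conductor-like polarizable continuum model of acetonitrile at B3LYP-D3(BJ)/def2-SVP, in electronic energy, raises the barrier, counted from the reactant at its lowest located minimum, by 1.8 kcal/mol. With the density-based model, going from the gas phase to the SMD (solvation model based on density) continuum model of acetonitrile at B3LYP-D3(BJ)/def2-SVP, in electronic energy, raises the barrier, counted from the reactant at its lowest located minimum, by 1.7 kcal/mol. Finally, going from the gas phase to the SMD (solvation model based on density) continuum model of toluene at B3LYP-D3(BJ)/def2-SVP, in electronic energy, moves the barrier, counted from the reactant at its lowest located minimum, by 0.9 kcal/mol, which counts as about the same.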